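`[CuH:3]<-1<-2(<-[P](CC[P]2(C)C)(C)C)<-[CH2:4]=[CH:1]1Cn1nc(c2c(cccc2)c1=O)Cc1ccc(OC)cc1`

We begin with the organic partner, an alkene, C1-C4, held side-on by Cu3; its inner carbon C1 carries a methylene group that leads to a ring nitrogen of a fused bicyclic system with a carbonyl group and a methoxybenzyl group. On the board the whole step reads `[CuH:3]<-1<-2(<-[P](CC[P]2(C)C)(C)C)<-[CH2:4]=[CH:1]1Cn1nc(c2c(cccc2)c1=O)Cc1ccc(OC)cc1>>[Cu:3]<-1([CH2:4][CH2:1]Cn2nc(c3ccccc3c2=O)Cc2ccc(OC)cc2)<-[P](C)(C)CC[P]1(C)C`. The step is the shift of a hydride from copper to the inner carbon of a bound alkene. Let us read the metal first: alongside the alkene, H3 sits on Cu3. The ligands on Cu3 at the start include bis(dimethylphosphino)ethane. This diphosphine holds Cu3 through both phosphorus atoms, and the chelate ring stays intact from start to end. Which atoms take part? In the drawing C1-H3 forms, and Cu3-H3 and Cu3-C1 break. Cu3 stays on C4, which becomes the metal-bearing carbon of an alkyl chain. The source of the structures and energies is OrbMol v2 (a neural network potential); the potential was trained to reproduce ωB97M-V/def2-TZVPD, and geometries and energies carry a correction from a small network, which learned at that level from related steps but from none that leave copper on the end carbon. Now we put our open questions on the board. Which way does the alkene add across the copper hydride? The drawing set the direction of addition, the calculation did not find it, and the direction that puts Cu3 on C1 is not covered here. Does another group in the molecule compete? No other reactive group of the molecule was tested. Which spin state do we carry along the path? All three points were computed with paired spins, as a singlet. What happens to the copper contacts on the way up? Cu3-H3 moves from 1.58 Å in the first minimum to 1.61 Å in the transition state, and Cu3-C1 moves from 2.16 Å in the first minimum to 2.10 Å in the transition structure. What happens to the alkene? C1-C4 runs from 1.36 Å in the first minimum to 1.43 Å in the transition structure. Where has H3 got to relative to C1? At the transition state C1-H3 reads 1.63 Å. And what can we say about the shape in the second minimum? Bond lengths at the end are not given, as too few were checked. Then we turn to the energies. Gas-phase electronic energy is meant, measured from the starting form. We make a climb of 10.0 kcal/mol to the saddle point. One starting conformer stands behind the barrier. Counted from the start, the final form is 10.0 kcal/mol lower, which leaves 20.0 kcal/mol for the reverse step. Zero-point energy is missing from the electronic energies, while a hydrogen moves in this step.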